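A: In `CC(C)C[C:7](=[CH2:4])[CH2:8][O:9][C:2](C(F)(F)F)=[NH:5]>>CC(C)C[C:7]([CH2:4][NH:5][C:2](C(F)(F)F)=[O:9])=[CH2:8]`, N5-C4 forms and O9-C8 breaks.

B: And the bonds between those two ends?

A: C2-O9 rises to a double bond and N5-C2 drops to a single bond. On the carbon side, C8-C7 rises to a double bond and C7-C4 drops to a single bond. C2 carries the trifluoromethyl group throughout, and C7 keeps its branched alkyl chain.

B: What kind of step is that?

A: As drawn, from left to right, this step is a [3,3]-sigmatropic rearrangement of an allylic imidate to an amide (the Overman type).

B: What does the saddle point look like, and where was it found?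

A: At the saddle point C4, N5, C2, O9, C8 and C7 form a ring of six atoms, a chair. The saddle point and the minima on both sides were optimised at B3LYP-D3(BJ)/def2-SVP, and every other level here is a single point on those geometries.

B: Then two questions stand open. How high is the barrier, and how far does the number differ from level to level?

A: One convention for all that comes: read every energy as electronic energy at B3LYP-D3(BJ)/def2-SVP in the gas phase unless the sentence names something else, and every barrier as measured from the reactant at its lowest located minimum.

B: Take the same functional with another basis set.

A: Set against B3LYP-D3(BJ)/def2-SVP, B3LYP-D3(BJ)/def2-TZVP//B3LYP-D3(BJ)/def2-SVP lowers the barrier, counted from the reactant at its lowest located minimum, by 1.6 kcal/mol, both in electronic energy in the gas phase.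

B: Now that basis set with another functional.

A: Set against B3LYP-D3(BJ)/def2-SVP, PBE0-D3(BJ)/def2-TZVP//B3LYP-D3(BJ)/def2-SVP raises the barrier, counted from the reactant at its lowest located minimum, by 2.2 kcal/mol, both in electronic energy in the gas phase.

B: Back to the basis set of the geometry, with a third functional.

A: Set against B3LYP-D3(BJ)/def2-SVP, ωB97X-D/def2-SVP//B3LYP-D3(BJ)/def2-SVP raises the barrier, counted from the reactant at its lowest located minimum, by 7.0 kcal/mol, both in electronic energy in the gas phase.

B: Finally, another functional and another basis set.

A: Set against B3LYP-D3(BJ)/def2-SVP, M06-2X/6-31G(d)//B3LYP-D3(BJ)/def2-SVP raises the barrier, counted from the reactant at its lowest located minimum, by 6.7 kcal/mol, both in electronic energy in the gas phase.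

B: And the barriers themselves, in that order?

A: The calculation starts from a 33.4 kcal/mol barrier at B3LYP-D3(BJ)/def2-SVP in the gas phase, in electronic energy, above the reactant at its lowest located minimum. Next comes a 31.8 kcal/mol barrier at B3LYP-D3(BJ)/def2-TZVP//B3LYP-D3(BJ)/def2-SVP in the gas phase, in electronic energy, above the reactant at its lowest located minimum. Then stands a 35.6 kcal/mol barrier at PBE0-D3(BJ)/def2-TZVP//B3LYP-D3(BJ)/def2-SVP in the gas phase, in electronic energy, above the reactant at its lowest located minimum. The third single point brings a 40.4 kcal/mol barrier at ωB97X-D/def2-SVP//B3LYP-D3(BJ)/def2-SVP in the gas phase, in electronic energy, above the reactant at its lowest located minimum. The fourth brings a 40.1 kcal/mol barrier at M06-2X/6-31G(d)//B3LYP-D3(BJ)/def2-SVP in the gas phase, in electronic energy, above the reactant at its lowest located minimum.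

B: What about the product, set against the reactant?

A: For the step as a whole, the optimised structures carry a -20.3 kcal/mol reaction energy at B3LYP-D3(BJ)/def2-SVP in the gas phase, in electronic energy, between the reactant and the product, each at its lowest located minimum. Beside it stand a -18.9 kcal/mol reaction energy at B3LYP-D3(BJ)/def2-TZVP//B3LYP-D3(BJ)/def2-SVP in the gas phase, in electronic energy, between the reactant and the product, each at its lowest located minimum and a -19.5 kcal/mol reaction energy at PBE0-D3(BJ)/def2-TZVP//B3LYP-D3(BJ)/def2-SVP in the gas phase, in electronic energy, between the reactant and the product, each at its lowest located minimum. Then come a -21.4 kcal/mol reaction energy at ωB97X-D/def2-SVP//B3LYP-D3(BJ)/def2-SVP in the gas phase, in electronic energy, between the reactant and the product, each at its lowest located minimum and a -17.0 kcal/mol reaction energy at M06-2X/6-31G(d)//B3LYP-D3(BJ)/def2-SVP in the gas phase, in electronic energy, between the reactant and the product, each at its lowest located minimum.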